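Notes to self on one saddle point and its several barriers. In `[N:2]#[C:8]c1cc(F)cc(F)c1`, C8 is the carbon of the cyano group and carries the benzene ring directly; N2 is the nitrogen at the other end of that triple bond, with nothing else on it. The ring has two fluorine atoms, each meta to the cyano group, and no other substituent. In `[CH2:9]=[N+:1]=[N-:4]`, C9 is a methylene end with two hydrogens and no other group on it. C9 is joined to the central nitrogen N1, which bears the formal positive charge as drawn, and N4 is the terminal nitrogen, which bears the formal negative one.

The reaction as drawn: `[CH2:9]=[N+:1]=[N-:4].Fc1cc(F)cc([C:8]#[N:2])c1>>Fc1cc(F)cc([C:8]2=[N:2][N:4]=[N:1][CH2:9]2)c1`.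

As drawn, from left to right, this step is a 1,3-dipolar cycloaddition of a diazo compound to a nitrile.

Reading the two sides: two bonds form, C9-C8 and N4-N2. C9-N1 drops to a single bond, and C8-N2 drops from a triple to a double bond. The product ring has five members, C8, N2, N4, N1 and C9, with the benzene ring still on C8 and C9 as the one saturated ring atom. The formal charges are gone in the product.

What is open? How high is the barrier of this step? From which starting point is it counted, and how far does that choice move the number? How much does the number depend on the level used on the same geometries, and on a continuum around the molecules? And where does the step end up in energy?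

For everything below, the level is ωB97M-V/def2-TZVP//B3LYP-D3(BJ)/def2-SVP in the gas phase and the energies are given in electronic energy, unless something else is named; a barrier is counted from the separated molecules. The saddle point that joins the two molecules sits at a 20.3 kcal/mol barrier in electronic energy above the separated molecules at ωB97M-V/def2-TZVP//B3LYP-D3(BJ)/def2-SVP in the gas phase. From the minimum at the reactant end, where the two molecules lie as a complex, the same saddle point carries a 24.1 kcal/mol barrier in electronic energy above the complex of the two partners at ωB97M-V/def2-TZVP//B3LYP-D3(BJ)/def2-SVP in the gas phase.

How far apart do the two starting points lie? Counted from the complex of the two partners the barrier in electronic energy at B3LYP-D3(BJ)/def2-SVP in the gas phase is 5.1 kcal/mol higher than counted from the separated molecules. Keep basis-set superposition in mind: with a double-zeta basis, partners that sit close use each other's basis functions, so the complex and the saddle point both come out a few kcal/mol too low relative to the separated molecules.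

Next question: same geometries, other levels. Side by side, the barrier in electronic energy above the separated molecules in the gas phase, always with the saddle point and the minima on both sides as optimised at B3LYP-D3(BJ)/def2-SVP, comes to 16.9 kcal/mol at B3LYP-D3(BJ)/def2-SVP, 20.0 kcal/mol at M06-2X/6-311+G(d,p), 21.8 kcal/mol at M06-2X/def2-TZVP, 21.9 kcal/mol at ωB97X-D/def2-TZVP and 20.3 kcal/mol at ωB97M-V/def2-TZVP.

Now each shift on its own. Going from B3LYP-D3(BJ)/def2-SVP to M06-2X/6-311+G(d,p)//B3LYP-D3(BJ)/def2-SVP, in electronic energy in the gas phase, raises the barrier, counted from the separated molecules, by 3.1 kcal/mol. Likewise, going from B3LYP-D3(BJ)/def2-SVP to M06-2X/def2-TZVP//B3LYP-D3(BJ)/def2-SVP, in electronic energy in the gas phase, raises the barrier, counted from the separated molecules, by 4.9 kcal/mol. And going from B3LYP-D3(BJ)/def2-SVP to ωB97X-D/def2-TZVP//B3LYP-D3(BJ)/def2-SVP, in electronic energy in the gas phase, raises the barrier, counted from the separated molecules, by 5.0 kcal/mol.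

Last comes the surrounding medium, two models for each of two solvents. Going from the gas phase to a conductor-like polarizable continuum model of acetonitrile at B3LYP-D3(BJ)/def2-SVP, in electronic energy, lowers the barrier, counted from the separated molecules, by 1.3 kcal/mol, and going from the gas phase to the SMD (solvation model based on density) continuum model of acetonitrile at B3LYP-D3(BJ)/def2-SVP, in electronic energy, lowers the barrier, counted from the separated molecules, by 2.3 kcal/mol. Turning to the second solvent, going from the gas phase to a conductor-like polarizable continuum model of toluene at B3LYP-D3(BJ)/def2-SVP, in electronic energy, moves the barrier, counted from the separated molecules, by 0.5 kcal/mol, which counts as about the same, and going from the gas phase to the SMD (solvation model based on density) continuum model of toluene at B3LYP-D3(BJ)/def2-SVP, in electronic energy, moves the barrier, counted from the separated molecules, by 0.9 kcal/mol, which counts as about the same.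

Where does the step lead? The path ends at a reaction energy in electronic energy between the minima at the two ends of the path at B3LYP-D3(BJ)/def2-SVP in the gas phase that comes to -9.7 kcal/mol. The step closes with a reaction energy in electronic energy between the minima at the two ends of the path at ωB97M-V/def2-TZVP//B3LYP-D3(BJ)/def2-SVP in the gas phase that comes to -13.8 kcal/mol.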